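To name the bonds that are made and broken, we write the step on the board: `F[C+]([CH:9]=[CH2:6])/[CH:2]=[CH:8]/F>>FC1=[CH:2][C@H:8](F)[CH2:6][CH+:9]1`. C6-C8 is the one bond that forms, and it joins the two ends of the five-carbon chain. No bond breaks in the drawing. C6-C9 drops to a single bond, C2-C8 drops to a single bond, and the bond between C2 and the central carbon of the chain rises to a double bond. The product ring has five atoms.

As drawn, from left to right, this step is a 4 pi electrocyclic ring closure of a pentadienyl cation.

Now let us look at what sits on the reacting atoms. C6 is a methylene end with two hydrogens, while C8 carries one hydrogen and a fluorine. The second fluorine stands on the central carbon, which bears the formal positive charge in the reactant and links C2 to C9.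

So we have three questions for the saddle point. How close are the two chain ends there? How far has each bond travelled? What happens to the charge on the two ends?

Charges are IAO charges and bond orders are Wiberg bond orders in the IAO basis, at B3LYP-D3(BJ)/def2-SVP. The optimised saddle structure has C6-C8 measuring 2.05 Å at the transition state and a C6-C8 bond order of 0.45. For comparison, the ring bond ends up with C6-C8 measuring 1.55 Å at the product end of the path. C6-C8 has covered 45% of the way to its product bond order at the transition state. The two drawn double bonds stand at a C6-C9 bond order of 1.42 and a C2-C8 bond order of 1.28. The saddle point is central, and the path runs in one stage.

Turning to the methylene end, the calculation places a charge of -0.13 e on C6 at the reactant end of the path beside a charge of -0.20 e on C6 at the transition state. At the fluorine-bearing end we find a charge of 0.32 e on C8 at the reactant end of the path beside a charge of 0.26 e on C8 at the transition state.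

How high is the pass, and where does the step end? Barriers are counted from the reactant at its lowest located minimum; unless something else is named they are given in electronic energy with zero-point energy, in the gas phase, at M06-2X/def2-TZVP//B3LYP-D3(BJ)/def2-SVP. Crossing the saddle point takes a 19.3 kcal/mol barrier in electronic energy with zero-point energy above the reactant at its lowest located minimum at M06-2X/def2-TZVP//B3LYP-D3(BJ)/def2-SVP in the gas phase. The step closes with a 7.1 kcal/mol reaction energy in electronic energy with zero-point energy between the separate, relaxed molecules of the two sides at M06-2X/def2-TZVP//B3LYP-D3(BJ)/def2-SVP in the gas phase.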